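`[CH:7]#[N+:1][O-:2].COC[C:5](C(=O)OC)=[CH2:9]>>COC[C@:5]1(C(=O)OC)[CH:7]=[N:1][O:2][CH2:9]1`

`Cl[C:7]#[N+:1][O-:2].COC[C:5](C(=O)OC)=[CH2:9]>>COC[C@@:5]1(C(=O)OC)[C:7](Cl)=[N:1][O:2][CH2:9]1`

One class holds both reactions shown: taken from left to right as drawn, either one is a 1,3-dipolar cycloaddition of a nitrile oxide to an alkene.

A single substituent separates the two cases: C7 of the nitrile oxide bears a hydrogen atom in the hydrogen member and a chlorine atom in the chloro member. Each left-hand side holds two separate molecules. One is the nitrile oxide, the chain C7, N1, O2, with a triple bond between C7 and N1, a positive formal charge on N1 and a negative formal charge on O2. The other, common to both members, is an alkene whose C5 carries a methyl ester group and a methoxymethyl group and whose C9 is a methylene end. Each right-hand side holds one molecule, with a five-membered ring of C5, C7, N1, O2 and C9 and no formal charges. The ring closes through two new bonds, C7-C5 and O2-C9. No pair of bonded atoms is parted: C7-N1 drops from a triple to a double bond, and C5-C9 drops to a single bond. The changed group stands directly on C7, an atom whose bonds change, on both sides: at the end of the nitrile oxide on the left, and on the ring carbon between C5 and N1 on the right.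

Lower means further towards the negative; at 1.0 kcal/mol or less apart, two reaction energies are too close to call; what is compared throughout is the electronic reaction energy in the gas phase; both reaction energies are defined alike: the difference between the separate, relaxed molecules of the two sides, with the left-hand side subtracted; the structures of reactants and products were optimised once, at B3LYP-D3(BJ)/def2-SVP, and both levels use them. At B3LYP-D3(BJ)/def2-SVP the reaction energy of the hydrogen member is -40.1 kcal/mol and that of the chloro member -50.8 kcal/mol; the two differ by 10.7 kcal/mol, with the chloro member the lower. The hydrogen member's reaction energy at ωB97M-V/def2-TZVP amounts to -46.3 kcal/mol, the chloro member's to -57.4 kcal/mol; the difference comes to 11.1 kcal/mol, and the lower value belongs to the chloro member. The chloro member's reaction energy less the hydrogen member's equals the energy of an exchange on paper, in which the chloro member's reaction runs forwards and the hydrogen member's backwards. From B3LYP-D3(BJ)/def2-SVP to ωB97M-V/def2-TZVP, -6.2 kcal/mol is the shift of the hydrogen member's reaction energy and -6.6 kcal/mol that of the chloro member's: the difference goes from -10.7 kcal/mol to -11.1 kcal/mol, a change of 0.4 kcal/mol. The count for this class covers 935 pairs built from 1,017 reactions: this change of level shifts a reaction energy by 7.1 kcal/mol and the difference within a pair by 0.5 kcal/mol, median sizes; in eight pairs out of ten the difference changes by at most 1.1 kcal/mol; a lower member can be named at B3LYP-D3(BJ)/def2-SVP in 676 pairs: at ωB97M-V/def2-TZVP the same member is lower in 588, the other in none, and the call is too close in 88; this pair is one of the pairs counted for the class. Given a further pair from this class, the difference at ωB97M-V/def2-TZVP can be put equal to the one at B3LYP-D3(BJ)/def2-SVP, a rule that is off by 1.1 kcal/mol or less eight times out of ten; in 588 of the 676 ranked pairs the lower member stays the same; one reaction energy alone shifts by 7.1 kcal/mol in the median, at least double the 0.5 kcal/mol of a difference; the accuracy of either level is not what these counts test. Carried over unchanged, this pair's difference would be off by 0.4 kcal/mol, within the 1.1 kcal/mol allowed; at B3LYP-D3(BJ)/def2-SVP as at ωB97M-V/def2-TZVP, the lower reaction energy belongs to the chloro member.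

How often such an estimate holds was counted on some computed cases of the class; for further cases it may hold less often.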